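The forecaster thought of a shuttle on seeing this reaction: `O=C([C@H]([C@H](O)C)N)N[C@H]([C@@]([NH+:7]1CCCC1)([O-:3])OCC(F)(F)F)C.c1[nH:10][c:9](=[O:2])ccc1>>C[C@@H](O)[C@H](N)C(=O)N[C@H]([C@@]([N:7]1CCCC1)([OH:3])OCC(F)(F)F)C.[n:10]1cccc[c:9]1[OH:2]`. The step is a proton relay through 2-pyridone which converts a zwitterionic tetrahedral adduct into the neutral form.

What can be read off the drawing? In the substrate, N7 bears H7 and a positive charge, and O3 on the same carbon bears a negative charge. In the pyridone, H10 sits on N10 and O2 sits on C9. O3-H10 and H7-O2 form, while N7-H7 and N10-H10 break.

What might someone conclude from these structures alone? The forecaster reasoned that in the gas phase only the closeness of the charges and their weak contacts with the shuttle should stabilise the substrate. It reasoned that O3 should remain a very strong base there. The forecaster expected O3 to pull hard on H10. The negative charge growing on O2 should then draw H7 from N7. At the highest point H10 should have largely reached O3 and H7 should have only begun to leave N7. The forecaster expected N10-H10 to be well stretched there. N7-H7 should be only moderately lengthened. The forecaster reasoned that the step should be strongly favourable and that the partners should be pre-organised in a ring. The forecaster judged that the main cost should be aligning the partners and changing the tautomer of the shuttle.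

Before any number is trusted, its origin has to be known. The energies and structures were computed with OrbMol v2 (a neural network potential). The scale is gas-phase electronic energy, from the reactant-side minimum; at the reactant end the molecules form a single complex.

What is the overall energy balance of the step? The calculation yields a reaction energy that comes to 0.1 kcal/mol from the first minimum to the last, where the products stay together as one complex. At this level, and between these two complexes, the guess of a strongly favourable step did not hold. And how high is the saddle point? The answer is a 4.7 kcal/mol barrier. The blind forecast of 3.0 kcal/mol for the barrier proved 1.7 kcal/mol too low. The start is one located arrangement of the partners, in one conformer, which need not be the lowest.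

Next, what does the saddle point look like? Take the two bonds that form. O3-H10 at the transition state, 1.13 Å, is shorter than H7-O2, 1.44 Å. For comparison, the products have an O3-H10 length of 0.99 Å at the product end and H7-O2 at 1.01 Å at the path's product end. What second measure is there? Wiberg bond orders were computed with GFN2-xTB. The saddle point shows an O3-H10 bond order of 0.53 at the saddle point and an H7-O2 bond order of 0.23. The carbon-oxygen bond of the pyridone shows an O2-C9 bond order of 1.38. For the two bonds that break, the same structure shows an N7-H7 bond order of 0.66 and an N10-H10 bond order of 0.34.

What do the lengths say on the substrate's side? The reactant has N7-H7 measuring 1.05 Å in the path's first minimum, and the saddle point has N7-H7 at 1.11 Å at the transition state. The forecast of 1.20 Å for N7-H7 lay 0.09 Å too long.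

And on the pyridone's side? The reactant has N10-H10 of length 1.05 Å at the path's reactant end, and the saddle point has N10-H10 of length 1.37 Å at the saddle point. The guess of 1.42 Å for N10-H10 was 0.05 Å too long. The potential stands in for ωB97M-V/def2-TZVPD. To agree with DFT on like steps, the energy of the saddle point was lowered by three tenths of a kcal/mol. Electronic energies contain no zero-point energy, while a hydrogen moves in this step.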